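`Clc1ccccc1S[C:1]([O:9][CH2:2][CH:4]=[CH2:3])=[S:6]`

Three groups sit on C1 in the drawn reactant: S6, joined to it by a double bond; O9, joined by a single bond; and a second sulfur, which carries a benzene ring with a chlorine on the ring carbon next to the one bearing that sulfur. O9 in turn bears an allyl chain: C2 is the methylene end on oxygen, C4 is the central carbon, and C3 is the terminal carbon, double-bonded to C4. S6 and C3 are the two atoms that the drawing joins, at the two far ends of a chain of six atoms running S6, C1, O9, C2, C4, C3.

The step as drawn is `Clc1ccccc1S[C:1]([O:9][CH2:2][CH:4]=[CH2:3])=[S:6]>>Clc1ccccc1S[C:1](=[O:9])[S:6][CH2:3][CH:4]=[CH2:2]`.

As drawn, from left to right, this step is a concerted [3,3] rearrangement of an O-allylic thiono compound to the S-allylic thiolo compound.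

Reading the two sides against each other, S6-C3 forms and O9-C2 breaks. C1-O9 rises to a double bond and S6-C1 drops to a single bond; C2-C4 rises to a double bond and C4-C3 drops to a single bond. The reacting atoms form a ring of six atoms at the saddle point, in a boat shape.

One saddle point, then, but what is its barrier? How high is it in bare electronic energy, where does it stand in each further kind of energy, and from which minimum is it counted?

Throughout, read every energy as electronic energy at ωB97M-V/def2-TZVP on geometries from B3LYP-D3(BJ)/def2-SVP in the gas phase unless the sentence names something else, and every barrier as measured from the reactant at its lowest located minimum. The calculation gives a 30.2 kcal/mol barrier in electronic energy above the reactant at its lowest located minimum at ωB97M-V/def2-TZVP//B3LYP-D3(BJ)/def2-SVP in the gas phase.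

The first correction for vibration yields a 28.9 kcal/mol barrier in electronic energy with zero-point energy above the reactant at its lowest located minimum at ωB97M-V/def2-TZVP//B3LYP-D3(BJ)/def2-SVP in the gas phase. The barrier, counted from the reactant at its lowest located minimum, falls by 1.3 kcal/mol when electronic energy with zero-point energy takes the place of electronic energy at B3LYP-D3(BJ)/def2-SVP in the gas phase.

The next kind of energy on the way is enthalpy, with a 28.6 kcal/mol barrier in enthalpy above the reactant at its lowest located minimum at ωB97M-V/def2-TZVP//B3LYP-D3(BJ)/def2-SVP in the gas phase. The barrier, counted from the reactant at its lowest located minimum, falls by 1.6 kcal/mol when enthalpy takes the place of electronic energy at B3LYP-D3(BJ)/def2-SVP in the gas phase.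

Free energy comes next, and the saddle point stands at a 29.8 kcal/mol barrier in free energy (harmonic, 1 atm) above the reactant at its lowest located minimum at ωB97M-V/def2-TZVP//B3LYP-D3(BJ)/def2-SVP in the gas phase. The barrier, counted from the reactant at its lowest located minimum, moves by 0.4 kcal/mol, which counts as about the same, when free energy (harmonic, 1 atm) takes the place of electronic energy at B3LYP-D3(BJ)/def2-SVP in the gas phase.

The treatment of low modes after Grimme gives each vibration an entropy between that of a harmonic oscillator and that of a free rotor, nearer the rotor the softer the vibration, while zero-point energy and enthalpy stay harmonic. That treatment yields a 29.4 kcal/mol barrier in free energy (low modes after Grimme, 1 atm) above the reactant at its lowest located minimum at ωB97M-V/def2-TZVP//B3LYP-D3(BJ)/def2-SVP in the gas phase.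

A change of standard state brings a 29.8 kcal/mol barrier in free energy (harmonic, 1 M) above the reactant at its lowest located minimum at ωB97M-V/def2-TZVP//B3LYP-D3(BJ)/def2-SVP in the gas phase and a 29.4 kcal/mol barrier in free energy (low modes after Grimme, 1 M) above the reactant at its lowest located minimum at ωB97M-V/def2-TZVP//B3LYP-D3(BJ)/def2-SVP in the gas phase.

From where is the count made? Each barrier so far starts from the reactant at its lowest located minimum. The minimum at the reactant end of the path is a starting point of its own, and from it the climb comes to a 28.7 kcal/mol barrier in electronic energy above the minimum at the reactant end of the path at ωB97M-V/def2-TZVP//B3LYP-D3(BJ)/def2-SVP in the gas phase.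

Where does the step lead?

The step ends on a reaction energy in electronic energy between the minima at the two ends of the path at B3LYP-D3(BJ)/def2-SVP in the gas phase that comes to -12.7 kcal/mol.

The calculation also returns a reaction energy in electronic energy between the minima at the two ends of the path at ωB97M-V/def2-TZVP//B3LYP-D3(BJ)/def2-SVP in the gas phase that comes to -14.7 kcal/mol.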